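`CO[B:7](OC)[CH2:2][C:8]#[C:9]C.FC[CH:3]=[O:4]`

Two bonds have to be made, C9-C3 and B7-O4, and one has to be broken, C2-B7, in the step `CO[B:7](OC)[CH2:2][C:8]#[C:9]C.FC[CH:3]=[O:4]>>CO[B:7](OC)[O:4][C@H:3](CF)[C:9](C)=[C:8]=[CH2:2]`. As drawn, from left to right, this step is a propargylboration of an aldehyde, in which the far end of the triple bond takes the carbonyl carbon over a ring of six. A name proves nothing, so read the drawing. On the left, B7 carries two methoxy groups and the methylene carbon C2; C2 is joined to C8, C8 is tied to C9 by the triple bond, and C9 bears a methyl group. In the second molecule, C3 is the aldehyde carbon, double-bonded to O4 and bearing a fluoromethyl group. On the right, B7 holds O4 and has lost C2, and C3 is joined to C9. O4-C3 drops to a single bond, C8-C9 drops to a double bond, and C8-C2 gains double-bond character. C8 keeps both of its carbon neighbours, and it is C9, the carbon two atoms away from C2, that C3 has to reach. Walking round the ring, one meets B7, O4, C3, C9, C8 and C2. The drawing gives the two ends and nothing of what lies between them.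

A sceptic wants the terms fixed. The setting, unless another is named: electronic energy, B3LYP-D3(BJ)/def2-SVP, the gas phase, with a barrier measured from the complex of the two partners. By bond order is meant the Wiberg bond order in the IAO basis, by charge the IAO charge.

How far is C9 from C3, and O4 from B7, at the opening of the stretch? At 1% of the stretch of the path in which the bonds change, the electronic energy at B3LYP-D3(BJ)/def2-SVP in the gas phase is 3.6 kcal/mol above the complex of the two partners, with C9-C3 at 2.91 Å (bond order 0.03), B7-O4 at 2.21 Å (0.15), C2-B7 at 1.61 Å (0.90).

Where does the transition state lie? The transition state is reached at 53% of the stretch of the path in which the bonds change. And by what measure is that place to be judged? Early or late is judged here by the bond orders: on average the three forming and breaking bonds have come 39% of their way at the transition state (early under 40%, late over 60%), which makes it early; the place on the way, in per cent of the stretch, is a second measure.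

How high is that saddle point, and does the answer survive a second method? The climb comes out as a 10.5 kcal/mol barrier in electronic energy above the complex of the two partners at B3LYP-D3(BJ)/def2-SVP in the gas phase. Beside it stands a 13.7 kcal/mol barrier in electronic energy above the complex of the two partners at ωB97M-V/def2-TZVP//B3LYP-D3(BJ)/def2-SVP in the gas phase.

Do B7-O4 and C2-B7 change together, or one after the other? Along the path B7-O4 changes before C2-B7. Where does each of the two reach the midpoint of its change? B7-O4 has made half of its change by 42% of the stretch of the path in which the bonds change, and C2-B7 has made half of its change by 67% of that stretch. The path runs in one stage.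

Now C2-B7 and C9-C3 at the close of the stretch: what is left of the one, and what has the other become? At 99% of the stretch of the path in which the bonds change, the electronic energy at B3LYP-D3(BJ)/def2-SVP in the gas phase is 20.6 kcal/mol below the complex of the two partners, with C9-C3 at 1.55 Å (bond order 0.93), B7-O4 at 1.39 Å (1.04), C2-B7 at 2.40 Å (0.10). From the point at 99% of that stretch the energy has 17.5 kcal/mol yet to fall to the minimum at the product end of the path. The step has a reaction energy that comes to -38.1 kcal/mol in electronic energy between the minima at the two ends of the path at B3LYP-D3(BJ)/def2-SVP in the gas phase.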